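In the imine `[H]/[N:7]=[C:6](/C)C#C`, C6 bears a methyl group and an ethynyl group and is double-bonded to N7, which bears one hydrogen. In formic acid `O=[CH:2][OH:3]`, C2 bears H2, a doubly bonded oxygen and O3, and O3 bears H3. The step as drawn is `[H]/[N:7]=[C:6](/C)C#C.O=[CH:2][OH:3]>>C#C[CH:6](C)[NH2:7].O=[C:2]=[O:3]`.

A carbon-hydrogen bond forms, a hydrogen-nitrogen bond forms, a carbon-hydrogen bond breaks, a hydrogen-oxygen bond breaks, a carbon-oxygen single bond becomes a double bond and a carbon-nitrogen double bond becomes a single bond: this step and the other members of its class, steps that start from two molecules, taken from a public data set and computed anew, share this pattern of bonds. In the steps of one class the same bonds change and the same ones share an atom; the members have at most 8 non-hydrogen atoms.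

On the acid, C2-H2 breaks and O3-H3 breaks. On the imine, C6-H2 forms and N7-H3 forms, so H2 goes from carbon to carbon and H3 from oxygen to nitrogen. C2-O3 rises to a double bond, and C6-N7 drops to a single bond. At the saddle point the reacting atoms form a ring of six atoms, running C2, H2, C6, N7, H3, O3. The products are the amine `C#C[CH:6](C)[NH2:7]` and carbon dioxide `O=[C:2]=[O:3]`. In the amine, C6 now bears the former H2 and a singly bonded nitrogen, and N7 bears two hydrogens, the former H3 among them. In carbon dioxide, C2 bears no hydrogen and has a double bond to each oxygen.

Gas phase, electronic energies, barriers from the separated molecules; the geometries come from B3LYP-D3(BJ)/def2-SVP. From M06-2X/def2-TZVP to ωB97M-V/def2-TZVP this step's barrier goes from 26.4 kcal/mol to 25.8 kcal/mol: by -0.6 kcal/mol. Eight of ten of the 31 steps of its class computed alike show a move between -1.0 kcal/mol and +0.5 kcal/mol, with a median of 0.0 kcal/mol: this step lies inside that span. In the median the class hardly moves, by 0.0 kcal/mol: what matters is the allowance; what carries over to a next step computed alike is the barrier at M06-2X/def2-TZVP plus the class's median, with an allowance of 1.0 kcal/mol, as an estimate of the barrier at ωB97M-V/def2-TZVP: eight of ten or more of the counted steps lay inside. Taken as it is, this step's barrier at M06-2X/def2-TZVP misses the one at ωB97M-V/def2-TZVP by 0.6 kcal/mol; with the median added it reads 26.4 kcal/mol and misses by 0.6 kcal/mol: within the allowance. This step is one of the 31 steps counted.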